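The structures come first: `c1ccccc1CO[c:8]1[cH:5][cH:2]c(/C=[N+](\[O-])C)cc1OC.[CH3:3]>>C1(/C=[N+](\[O-])C)=CC(OC)=[C:8](OCc2ccccc2)[C@H:5]([CH:2]1)[CH3:3]`.

The forecaster reasoned that the methyl radical would add to the unsubstituted ring carbon C5. It expected the new C5-C3 bond to give a cyclohexadienyl radical. What would such an addition cost? The forecaster judged that the new carbon-carbon bond would more than repay what the ring gives up, so the step should be moderately exothermic. What would the substituents contribute? The forecaster assumed that the unpaired electron would spread over C2, C8 and one further ring carbon. It reasoned that the benzyloxy oxygen on C8 would give only a little stabilisation. It judged that the nitrone group would act through a mild inductive or polar effect alone. It thought that the ring would neither help nor hinder the nearly neutral methyl radical much.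

How high would the barrier be? The forecaster expected the electronic part to resemble that of methyl addition to benzene. It argued that joining two separated species into one would lose translational and rotational entropy, and that this loss would add to the free energy barrier. What would the geometry look like? The forecaster reasoned that an early transition state would leave the forming C5-C3 bond long.

Each of these claims needs a number, and the kind of step has to be pinned down before any number is read.

The change drawn is an addition of a small carbon radical to a carbon of a six-membered aromatic ring.

What sort of energy is being compared? Here is the convention: barriers count from the separate molecules, in gas-phase free energy (298 K and 1 atm, Grimme's treatment of low modes).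

The energies and structures rest on the neural network potential OrbMol v2.

How high is the step, then? The computation returns a barrier of 21.6 kcal/mol. The blind guess of 16.5 kcal/mol for the barrier lies 5.1 kcal/mol under the calculated value. A single initial conformer underlies the barrier.

The energy alone leaves the geometry open, so the ring has to be examined next. Do the ring bonds on either side of C5 respond to the incoming methyl carbon? The optimised structures have C2-C5 measuring 1.39 Å in the path's first minimum and C5-C8 measuring 1.38 Å at the path's start. Next come C2-C5 measuring 1.42 Å at the saddle point and C5-C8 measuring 1.41 Å at the saddle point. The adduct then shows C2-C5 measuring 1.49 Å at the path's product end and C5-C8 measuring 1.50 Å at the path's end.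

What remains to be known is the new bond itself. For that bond the computed geometries have C5-C3 at 1.55 Å at the product end of the path and C5-C3 measuring 2.14 Å in the transition state. The guess of 2.29 Å for C5-C3 is 0.15 Å longer than the calculated value. The potential mimics ωB97M-V/def2-TZVPD. To match DFT on like steps, the energy of the separated reactants was raised by four tenths of a kcal/mol.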